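`C/[CH:9]=[N+:8](/C(N)=O)[O-:4]`

One bond has to be made: C9-O4 forms, and it joins two atoms that both hang on N8 already. The starting molecule is `C/[CH:9]=[N+:8](/C(N)=O)[O-:4]`. In it C9 carries a methyl group and a hydrogen and is drawn with a double bond to N8; N8 bears the formal positive charge, the carbamoyl group and O4, which bears the formal negative charge. The product is `C[CH:9]1[O:4][N:8]1C(N)=O`, a ring of three atoms made up of C9, O4 and N8, with the methyl group still on C9 and the carbamoyl group still on N8.

The drawing shows one further change. C9-N8 drops to a single bond, and the two formal charges are gone in the product. No bond of the starting molecule is cut, so all atoms stay in one molecule throughout.

Three questions are open. How does the path run from one end to the other? Where on it does the transition state lie? And how high is the climb?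

The course of the path comes up as the opening question, and there the path runs in one stage. At the saddle point the reacting atoms form a ring of three atoms.

To follow the new bond, a word on the measures is needed: the charges are IAO charges and the bond orders are of Wiberg's kind, in the IAO basis. For the energies, the level is B3LYP-D3(BJ)/def2-SVP in the gas phase and the energies are given in electronic energy, unless something else is named; a barrier is counted from the minimum at the reactant end of the path.

Now to the reactant end of the stretch. The thing to look at is the distance between the oxygen and the carbon, and how much bonding there is between them. In the calculation, 4% into the stretch of the path in which the bonds change, the electronic energy at B3LYP-D3(BJ)/def2-SVP in the gas phase stands at 50.8 kcal/mol above the minimum at the reactant end of the path; C9-O4 is 2.02 Å long (bond order 0.39).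

Where is the top of the path? According to the computed path, the transition state lies at 11% of the stretch of the path in which the bonds change. As a verdict on its position, judged by how far the bond changes have come, the transition state is early.

How high is that top? The climb comes out as a 51.5 kcal/mol barrier in electronic energy above the minimum at the reactant end of the path at B3LYP-D3(BJ)/def2-SVP in the gas phase. On the same geometries, the second method yields a 47.9 kcal/mol barrier in electronic energy above the minimum at the reactant end of the path at ωB97M-V/def2-TZVP//B3LYP-D3(BJ)/def2-SVP in the gas phase.

What remains is the side of the path that leads to the ring. How far along is the mark at which the new bond stands midway between its two ends? Here C9-O4 is half changed at 30% of the stretch of the path in which the bonds change.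

The last place to look is toward the product end. The same two things are worth reading there: the length of the ring-closing bond with its bond order, and the energy that the molecule still holds. At that place, 74% into the stretch of the path in which the bonds change, the electronic energy at B3LYP-D3(BJ)/def2-SVP in the gas phase stands at 27.5 kcal/mol above the minimum at the reactant end of the path; C9-O4 is 1.62 Å long (bond order 0.83).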